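`[H]/[N:9]=[C:1](\C)N.C=[CH:2][N:5](C)C`

A methyl group and an amino group sit on C1 of the amidine `[H]/[N:9]=[C:1](\C)N`; the third neighbour of C1 is N9, joined to it by a double bond and carrying one hydrogen. In the enamine `C=[CH:2][N:5](C)C`, C2 is the vinyl carbon next to nitrogen: it carries one hydrogen and a double bond to a methylene end, and its remaining neighbour is N5, which bears two methyl groups. Both molecules are neutral as drawn, and neither holds a ring. The step as drawn is `[H]/[N:9]=[C:1](\C)N.C=[CH:2][N:5](C)C>>C=[CH:2][NH:9][C:1](C)(N)[N:5](C)C`. The steps of its class are taken from two public data sets and computed anew: those in which the same pattern of bonds between the same elements forms, breaks and changes in order.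

Four atoms carry the change: C1 and N9 from the amidine, C2 and N5 from the enamine. Two bonds form and one breaks. N5-C2 breaks, and the dimethylamino group parts from the vinyl group. N5-C1 forms, a new bond from that dimethylamino nitrogen to the amidine carbon. C2-N9 forms, a new bond from the vinyl group to the doubly bound nitrogen of the amidine. C1-N9 drops to a single bond. The methyl and amino groups on C1, the two methyl groups on N5 and the double bond from C2 to its methylene end stand unchanged on both sides of the arrow. No hydrogen changes place: N9 and C2 each carry one on both sides. At the saddle point the reacting atoms form a ring of four atoms, in the sequence C1, N5, C2, N9. In the product `C=[CH:2][NH:9][C:1](C)(N)[N:5](C)C`, C1 bears four single-bonded neighbours, the methyl group, the amino group, N5 and N9, and N9 bears its hydrogen and the vinyl group.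

Counted from the separated molecules: electronic energies, gas phase, geometries from B3LYP-D3(BJ)/def2-SVP throughout. This step's barrier reads 73.4 kcal/mol at B3LYP/def2-SVP and 64.3 kcal/mol at B3LYP-D3(BJ)/def2-SVP, a move by -9.1 kcal/mol. The class's own record, 106 steps computed alike: a median move of -6.7 kcal/mol, eight of ten from -8.1 kcal/mol to -5.1 kcal/mol: this step lies under the lower end of that span. In eight of ten or more of these steps the class's median, added to the barrier at B3LYP/def2-SVP, gave the barrier at B3LYP-D3(BJ)/def2-SVP to within 1.6 kcal/mol: on a next step of the class computed alike allow for that much. This step's own sum, 66.7 kcal/mol, misses its barrier at B3LYP-D3(BJ)/def2-SVP by 2.4 kcal/mol: more than the allowance; without the median added the miss is 9.1 kcal/mol; this step is itself among the 106 steps counted.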